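Looking at `C[CH:4]([OH:2])[NH2:9].[O:7]=[NH:5]>>C[CH:4]=[O:2].[NH2:5][O:7][NH2:9]`, the forecaster pictured a ring of six atoms closing at the transition state. To the forecaster it was a group transfer done in one go. What the drawn structures say is plain enough. H2 leaves the hydroxyl oxygen, so O2-H2 breaks and N5-H2 forms. The amino nitrogen changes hands as well: C4-N9 breaks and N9-O7 forms. C4-O2 rises to a double bond, which gives `C[CH:4]=[O:2]`, and N5-O7 drops to a single bond in `[NH2:5][O:7][NH2:9]`. For naming, partner A is `C[CH:4]([NH2:9])[OH:2]`, which bears O2, C4, H2 and N9, and partner B is `[NH:5]=[O:7]`, which bears N5 and O7.

Now the forecaster's reasoning, kept to what led to its guesses. The forecaster reasoned that one part of the change should help and that another should hurt. The helpful part, it thought, would be the new carbonyl group: the lone pair on the hydroxyl oxygen was expected to push the amino group out while the proton departs. The forecaster held that the methyl group on the carbinol carbon would add some stabilisation to the developing carbonyl carbon. The unhelpful part, in the forecaster's view, would be the new nitrogen-oxygen bond. The forecaster argued that such a bond should be weak, that neighbouring lone pairs would repel one another, and that the transition state would therefore get scant reward from it. It reasoned further, mistakenly, that the proton would be going to the weaker base site of the nitroso group; the nitrogen that takes the proton is in fact the stronger base site of partner B. The forecaster judged that the six-membered arrangement should be geometrically comfortable and that this would keep the cost from running away. Against that, the forecaster thought the cleavage of a strong carbon-nitrogen bond and a sluggish bond formation would make the step costly. For the geometry, the forecaster expected the carbon-nitrogen bond to be substantially stretched at the saddle point. It expected the new nitrogen-oxygen contact to be still long there. The forecaster assumed that bond making and bond breaking would be balanced, and it guessed a position on the path from that balance.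

On to what the calculation gives, geometry to begin with. The saddle point has N5-H2 at 1.09 Å and N9-O7 at 1.76 Å and O2-H2 at 1.54 Å and C4-N9 at 1.61 Å at the transition state. For reference, the leaving amino group starts from C4-N9 at 1.47 Å at the reactant end of the path, and the new link settles to N9-O7 at 1.44 Å at the product end of the path.

A note on terms for my later self: by bond order is meant the Wiberg bond order in the IAO basis, by charge the IAO charge. Bond by bond, O2-H2 has made 76% of its change in bond order at the transition state, and N5-H2 has made 74% of its change in bond order. For the amino transfer, N9-O7 has made 62% of its change in bond order, while C4-N9 has made 25% of its change in bond order. As an overall gauge, on average the four forming and breaking bonds stand at 59% of their change in bond order. As for the sequence, along the path the bonds change in one stage, and along the path O2-H2 changes before C4-N9.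

Energies next, with the convention stated once: energies are given in electronic energy at B3LYP-D3(BJ)/def2-SVP in the gas phase, unless something else is named, and a barrier is counted from the complex of the two partners. The calculation gives a 45.1 kcal/mol barrier in electronic energy above the complex of the two partners at B3LYP-D3(BJ)/def2-SVP in the gas phase. Checking the functional on the same geometry, the same saddle point gives a barrier in electronic energy above the complex of the two partners in the gas phase of 54.7 kcal/mol at M06-2X/def2-TZVP, 53.7 kcal/mol at ωB97M-V/def2-TZVP and 45.1 kcal/mol at B3LYP-D3(BJ)/def2-SVP. The step ends with a reaction energy of 18.1 kcal/mol in electronic energy between the minima at the two ends of the path at B3LYP-D3(BJ)/def2-SVP in the gas phase. Splitting the saddle point into its two fragments, the electronic distortion energy of partner B at B3LYP-D3(BJ)/def2-SVP in the gas phase, 8.6 kcal/mol, is smaller than that of partner A, 75.5 kcal/mol. Set against these costs, the calculation gives an electronic interaction energy of -49.5 kcal/mol between the two distorted partners at the transition state at B3LYP-D3(BJ)/def2-SVP in the gas phase.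

Now the verdicts, item by item. On the height of the step: the blind forecast of 39.0 kcal/mol for the barrier in electronic energy above the complex of the two partners at B3LYP-D3(BJ)/def2-SVP in the gas phase came out 6.1 kcal/mol too low. On the breaking bond to the amino nitrogen: the blind forecast of 2.00 Å for C4-N9 at the transition state came out 0.39 Å too long. On the forming bond: the forecast of 1.90 Å for N9-O7 came out 0.14 Å too long, which counts as a hit. On where the saddle point sits along the path: the blind forecast that the transition state would be central holds: this is a central transition state.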